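`C[Si](C)(C)Oc1ccc(-[c:8]2[n:1][s:3][c:2](=O)[o:4]2)cc1`

An aryl group sits on C8 and an exocyclic carbonyl oxygen on C2 in the step `C[Si](C)(C)Oc1ccc(-[c:8]2[n:1][s:3][c:2](=O)[o:4]2)cc1>>C[Si](C)(C)Oc1ccc([C:8]#[N+:1][S-:3])cc1.O=[C:2]=[O:4]`. As drawn, from left to right, this step is a loss of carbon dioxide from a 1,3,4-oxathiazol-2-one to a nitrile sulfide.

What is the aryl group? It is a benzene ring joined to C8 by a single bond, and para to that bond it bears an oxygen that links it to a silicon with three methyl groups, a trimethylsilyl ether.

What is the molecule on the left? It is one neutral molecule with a five-membered heterocycle. C8 is bonded to N1 and O4, S3 lies between N1 and C2, and C2 closes the ring through O4. C2 thus has three neighbours: S3, O4 and the carbonyl oxygen.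

What stands on the right? There are two molecules. One is the nitrile sulfide, an open chain of C8, N1 and S3 on the aryl group, with a formal positive charge on N1 and a formal negative charge on S3. The other is carbon dioxide, in which C2 has only two neighbours, O4 and the carbonyl oxygen of the left side.

Which bonds are gone? Two bonds break: C8-O4 and S3-C2. S3 then has N1 as its one neighbour, and C8 has N1 and the aryl group.

Which bonds are new? No two atoms that are apart on the left are joined on the right. C2-O4 rises to a double bond. C8-N1 is a ring bond on the left and is drawn as a triple bond on the right.

All energies are electronic energies in the gas phase; reaction energies are differences between the separate, relaxed molecules of the two sides; the geometries come from B3LYP-D3(BJ)/def2-SVP and stay the same at both levels. This step's reaction energy reads 9.8 kcal/mol at B3LYP/def2-SVP and 14.7 kcal/mol at B3LYP-D3(BJ)/def2-SVP: the reaction energy shifts by +4.9 kcal/mol. For this class (261 counted steps), the median shift is +4.8 kcal/mol and eight of ten fall between +4.5 kcal/mol and +5.3 kcal/mol; this step is among those counted and lies inside that span. Given a further step of the class, the class's rule gives its reaction energy at B3LYP-D3(BJ)/def2-SVP as the one at B3LYP/def2-SVP plus 4.8 kcal/mol, give or take 0.5 kcal/mol (how far the span above reaches from its median); it is the shift's spread that the margin measures: how near either level comes to the true value is another matter. Applied to this step, the rule turns 9.8 kcal/mol into 14.6 kcal/mol (plus 4.8 kcal/mol); the calculation at B3LYP-D3(BJ)/def2-SVP has 14.7 kcal/mol; 0.1 kcal/mol apart, inside the margin.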